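How high is the barrier for `CC[O-:4].CC(C)[CH2:7][S+:5](C)C>>CC[O:4][CH2:7]C(C)C.C[S:5]C`, and what does its transition state look like?

Let us go through it slowly, beginning where the forecaster began. The forecaster pictured an anion meeting a cation to give two neutral molecules, and it reasoned that the step should be exothermic.

As drawn, from left to right, this step is a bimolecular nucleophilic substitution at an onium salt by an anion.

Before going on, we should name the players. Partner A is `CC[O-:4]`, which bears O4, and partner B is `CC(C)[CH2:7][S+:5](C)C`, which bears S5 and C7. Look at the drawing with me. O4 carries the negative charge and S5 carries the positive one. C7 is a primary carbon, bonded to S5 and to an isopropyl group. The two bonds in play are O4-C7, which forms, and C7-S5, which breaks.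

Now back to the reasoning from the structures alone. The forecaster reasoned that the branching beside C7 would stand in the way of the incoming oxygen and raise the barrier. It judged the sulfonium centre a good leaving group, since sulfur should gladly return to the neutral sulfide. The forecaster judged the oxygen anion a strong, hard nucleophile. The forecaster concluded that these effects would settle at one definite height for the barrier.

The same structures led to a picture of the saddle point. The forecaster pictured C7-S5 stretched from its normal length. It expected O4-C7 to remain long compared with its final value. The forecaster argued that the leaving bond should have extended only in part, and that the exothermicity should pull the saddle toward the reactants. The forecaster concluded that the transition state would be early.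

With that in mind, we can open the calculation. The path has a single stage. We need one convention before any energy appears. Here the level is ωB97M-V/def2-TZVP//B3LYP-D3(BJ)/ma-def2-SVP (with p functions on hydrogen) in a conductor-like polarizable continuum model of acetonitrile, energies are told in electronic energy and a barrier is measured from the separated molecules, save where something else is named; the geometries were optimised in that medium too.

Start with the height of the climb. The calculation offers a barrier that comes to 5.9 kcal/mol above the separated molecules, in electronic energy at B3LYP-D3(BJ)/ma-def2-SVP (with p functions on hydrogen) in a conductor-like polarizable continuum model of acetonitrile. Next comes a barrier that comes to 7.2 kcal/mol above the separated molecules, in electronic energy at ωB97M-V/def2-TZVP//B3LYP-D3(BJ)/ma-def2-SVP (with p functions on hydrogen) in a conductor-like polarizable continuum model of acetonitrile. The blind forecast of 18.0 kcal/mol for the barrier in electronic energy above the separated molecules at ωB97M-V/def2-TZVP//B3LYP-D3(BJ)/ma-def2-SVP (with p functions on hydrogen) in a conductor-like polarizable continuum model of acetonitrile was 10.8 kcal/mol too high. Across the whole step the calculation reports a -47.0 kcal/mol reaction energy between the separate, relaxed molecules of the two sides, in electronic energy at ωB97M-V/def2-TZVP//B3LYP-D3(BJ)/ma-def2-SVP (with p functions on hydrogen) in a conductor-like polarizable continuum model of acetonitrile.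

Now take the bond that breaks. The calculation starts from C7-S5 measuring 1.84 Å at the reactant end of the path and reaches C7-S5 measuring 2.24 Å at the transition state. The forecast of 2.30 Å for C7-S5 was 0.06 Å too long, which counts as a hit.

Then take the bond that forms. The finished ether has O4-C7 measuring 1.42 Å at the product end of the path. The optimised saddle point has O4-C7 measuring 2.23 Å at the transition state. The forecast of 2.10 Å for O4-C7 was 0.13 Å too short, which counts as a hit.

Where does the energy of the climb go? The 0.1 kcal/mol of electronic energy to distort partner A, the 16.6 kcal/mol of electronic energy to distort partner B and the electronic interaction energy of -10.8 kcal/mol between them add up to the barrier of 5.9 kcal/mol in electronic energy above the separated molecules at B3LYP-D3(BJ)/ma-def2-SVP (with p functions on hydrogen) in a conductor-like polarizable continuum model of acetonitrile.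

Which pair of frontier orbitals stands closest? Partner A offers the HOMO of partner A at -4.8 eV at B3LYP-D3(BJ)/ma-def2-SVP (with p functions on hydrogen), and partner B offers the LUMO of partner B at -0.4 eV at B3LYP-D3(BJ)/ma-def2-SVP (with p functions on hydrogen). The gap from the HOMO of partner B to the LUMO of partner A at B3LYP-D3(BJ)/ma-def2-SVP (with p functions on hydrogen), 9.6 eV, is larger than the gap from the HOMO of partner A to the LUMO of partner B at B3LYP-D3(BJ)/ma-def2-SVP (with p functions on hydrogen), 4.4 eV.

That brings us to the electrons themselves, and here a definition is needed. The bond orders are of Wiberg's kind, in the IAO basis and the charges are IAO charges, at B3LYP-D3(BJ)/ma-def2-SVP (with p functions on hydrogen). During the approach, partner A has given up 0.25 e of charge at the transition state, and partner B has taken up 0.25 e of charge at the transition state. On the attacking atom, the calculation goes from O4 with a charge of -0.90 e at the reactant end of the path to O4 with a charge of -0.82 e at the transition state. On the sulfur, it goes from S5 with a charge of 0.70 e at the reactant end of the path to S5 with a charge of 0.40 e at the transition state. On the carbon between them, it goes from C7 with a charge of -0.33 e at the reactant end of the path to C7 with a charge of -0.12 e at the transition state.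

Last comes your question about the look of the transition state, so ask how far each bond has come. The optimised structure carries a bond order of 0.28 for O4-C7 and a bond order of 0.55 for C7-S5. O4-C7 has made 26% of its change in bond order, and C7-S5 has made 42% of its change in bond order. On average the two forming and breaking bonds stand at 34% of their change in bond order. The calculation also assigns a synchronicity of 0.77 at the transition state. The blind forecast that the transition state would be early holds: the transition state is early.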